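We begin with what the forecaster could see: the structures, the bonds that change, the level and the medium. It could see no number of the calculation, so no length and no energy. On the board we have `c1cc(C(c2ccoc2)=[S:9])co1.C[C:4](=[O:7])[O:2][OH:5]>>c1cc(C(c2ccoc2)=[S:9]=[O:5])co1.C[C:4]([OH:7])=[O:2]`. The step drawn here, read from left to right, is an oxidation of a thiocarbonyl compound at sulfur to a sulfine (a thiocarbonyl oxide) by a peracid. Partner A is `[S:9]=C(c1ccoc1)c1ccoc1`, which bears S9, and partner B is `C[C:4](=[O:7])[O:2][OH:5]`, which bears H5, O2, C4, O5 and O7.

Reading the labels, we see two bonds form, S9-O5 and H5-O7, and two break, O5-H5 and O5-O2. O5 leaves O2 and ends on S9, while H5 leaves O5 and ends on O7.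

Let us follow the reasoning from these structures. The forecaster reasoned that the two furyl rings would push density toward sulfur and make it a strong nucleophile. The forecaster judged that the O5-O2 bond would be weak. It concluded that this pairing should give an easy oxygen transfer and guessed a figure for the barrier. It reasoned that a strong nucleophile and an energy-releasing step should bring the transition state early. The O5-O2 bond should be stretched by then, and the forecaster guessed a length for it. H5 should still sit on O5 at that point, and the forecaster guessed a length for H5-O7 to go with it.

Now we turn to the saddle point itself. The calculation locates it with a single imaginary frequency of 334i cm-1, and the path has a single stage. We look at the stretching in that motion: S9-O5 makes up 48% of the stretching of the four forming and breaking bonds in the imaginary mode, and O5-O2 makes up 48% of the stretching of the four forming and breaking bonds in the imaginary mode.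

Take the oxygen-oxygen link. The optimised structures have O5-O2 at 1.43 Å at the reactant end of the path and O5-O2 at 1.80 Å at the transition state. The forecast of 1.85 Å for O5-O2 was 0.05 Å too long, which counts as a hit.

Next we go to the place where H5 is heading. The path gives H5-O7 at 0.99 Å at the product end of the path and H5-O7 at 1.71 Å at the transition state. The forecast of 1.75 Å for H5-O7 was 0.04 Å too long, which counts as a hit. On the side that H5 is leaving, we read O5-H5 at 0.99 Å at the reactant end of the path and O5-H5 at 1.00 Å at the transition state. The sulfur-oxygen bond in the making stands with S9-O5 at 1.52 Å at the product end of the path and S9-O5 at 2.21 Å at the transition state.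

How far has each bond come? Here by bond order is meant the Wiberg bond order in the IAO basis, by charge the IAO charge, at B3LYP-D3(BJ)/def2-SVP. At the heavy atoms, S9-O5 has made 35% of its change in bond order at the transition state, and O5-O2 has made 45% of its change in bond order. At the proton, H5-O7 has made 13% of its change in bond order, and O5-H5 has made 4% of its change in bond order. On average the four forming and breaking bonds stand at 24% of their change in bond order. The blind forecast that the transition state would be early holds: the transition state is early.

As for the sequence along the way, along the path H5-O7 lags behind O5-O2, and along the path H5-O7 and O5-H5 change together. Looking at the two partners as wholes, partner A has given up 0.39 e of charge at the transition state, and partner B has taken up 0.39 e of charge at the transition state.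

Now the energy. For what comes next, unless something else is named, an energy here is an electronic energy at ωB97M-V/def2-TZVP on geometries from B3LYP-D3(BJ)/def2-SVP in the gas phase, and a barrier is counted from the complex of the two partners. We split the climb into its parts. The electronic distortion energy of partner A at B3LYP-D3(BJ)/def2-SVP in the gas phase, 1.0 kcal/mol, is smaller than that of partner B, 23.1 kcal/mol. Against that stands an electronic interaction energy of -19.4 kcal/mol between the two distorted partners at the transition state at B3LYP-D3(BJ)/def2-SVP in the gas phase. The 1.0 kcal/mol of electronic energy to distort partner A, the 23.1 kcal/mol of electronic energy to distort partner B and the electronic interaction energy of -19.4 kcal/mol between them add up to the barrier of 4.7 kcal/mol in electronic energy above the separated molecules at B3LYP-D3(BJ)/def2-SVP in the gas phase.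

Over the whole step the calculation has a reaction energy in electronic energy between the minima at the two ends of the path at ωB97M-V/def2-TZVP//B3LYP-D3(BJ)/def2-SVP in the gas phase that comes to -52.9 kcal/mol. The number left to settle is a barrier of 23.1 kcal/mol in electronic energy above the complex of the two partners at ωB97M-V/def2-TZVP//B3LYP-D3(BJ)/def2-SVP in the gas phase. The blind forecast of 12.0 kcal/mol for the barrier in electronic energy above the complex of the two partners at ωB97M-V/def2-TZVP//B3LYP-D3(BJ)/def2-SVP in the gas phase was 11.1 kcal/mol too low.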